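The cyclopropyl member: `C/[CH:7]=[CH:3]/[CH2:9][B-:8](F)(F)[N+:6](C1CC1)=[CH2:5]>>C[C@H:7]([CH2:5][N:6](C1CC1)[B:8](F)F)[CH:3]=[CH2:9]`. The cyanomethyl member: `C/[CH:7]=[CH:3]/[CH2:9][B-:8](F)(F)[N+:6](CC#N)=[CH2:5]>>C[C@H:7]([CH2:5][N:6](CC#N)[B:8](F)F)[CH:3]=[CH2:9]`. The two reactions shown share their class: either one, taken from left to right as drawn, is a transfer of the allyl group from boron to the imine carbon within the adduct of an allylborane with an imine, over a ring of six, giving an aminoborane.

The single change between the two structures is the group on N6: a cyclopropyl group in the cyclopropyl member, a cyanomethyl group in the cyanomethyl member. On the left-hand side of each reaction stands the adduct. There N6 bears a formal positive charge and is doubly bonded to the methylene carbon C5; B8 bears a formal negative charge and holds a butenyl chain through C9, with a double bond between C3 and C7 and a methyl group on C7. On the right-hand side stands the aminoborane, with no formal charge on N6 or B8. Its N6 carries a carbon chain through C5, and C7 now bears the methyl group, C5 and a vinyl group made up of C3 and C9. In both reactions, C7-C5 forms and C9-B8 breaks. C3-C9 rises to a double bond. C7-C3 drops to a single bond, and N6-C5 drops to a single bond. N6 is an atom whose bonds change, and the varied group sits directly on it on both sides of each reaction. The cyclopropyl group is attached through a ring carbon. The cyanomethyl group is attached through its methylene carbon, which bears the cyano group.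

Only the level changes; the reaction energies stay electronic and in the gas phase; either member's reaction energy is a difference between the reactant and the product, each at its lowest located minimum: right-hand side less left-hand side; the four numbers rest on the structures optimised at B3LYP-D3(BJ)/def2-SVP; a difference of 1.0 kcal/mol or less is too close to call; above that, the lower reaction energy is the more negative or less positive one. At B3LYP/def2-SVP the reaction energy of the cyclopropyl member is -23.2 kcal/mol and that of the cyanomethyl member -25.0 kcal/mol: the cyanomethyl member is lower in reaction energy by 1.8 kcal/mol. At B3LYP-D3(BJ)/def2-SVP the cyclopropyl member shows a reaction energy of -23.2 kcal/mol, the cyanomethyl member one of -25.6 kcal/mol: the cyanomethyl member is lower in reaction energy by 2.4 kcal/mol. Subtracting the cyclopropyl member's reaction energy from the cyanomethyl member's gives the energy of a formal exchange: the cyanomethyl member's reaction forwards, the cyclopropyl member's backwards. Putting B3LYP-D3(BJ)/def2-SVP in place of B3LYP/def2-SVP shifts the cyclopropyl member's reaction energy by 0.0 kcal/mol and the cyanomethyl member's by -0.6 kcal/mol; that takes the difference from -1.8 kcal/mol to -2.4 kcal/mol: a change of 0.6 kcal/mol. From 134 reactions of this class 182 pairs were formed and counted: the median sizes are 0.6 kcal/mol for the shift of a reaction energy and 0.6 kcal/mol for the change of a difference; in eight pairs out of ten the change stays at 1.5 kcal/mol or less; ranking is possible at B3LYP/def2-SVP for 123 pairs: at B3LYP-D3(BJ)/def2-SVP the ranking comes out the same in 85, opposite in 3, too close to call in 35; the pairs counted for the class include this pair. Given a further pair from this class, estimate the difference at B3LYP-D3(BJ)/def2-SVP by the one at B3LYP/def2-SVP; eight times out of ten the two lie within 1.5 kcal/mol; in 85 of the 123 ranked pairs the lower member stays the same; for a single reaction energy the median shift, 0.6 kcal/mol, is not above the 0.6 kcal/mol by which a difference changes; whether either level is right in itself, these counts do not say. Held against that rule, this pair's difference changes by 0.6 kcal/mol, within the rule's 1.5 kcal/mol; at B3LYP/def2-SVP as at B3LYP-D3(BJ)/def2-SVP, the lower reaction energy belongs to the cyanomethyl member.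

How often such an estimate holds was counted on some computed cases of the class; for further cases it may hold less often.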